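The forecaster saw the drawn structures, the bonds that change, the level and the medium, and it saw no number of the calculation. The reaction in front of it was `[CH2:2]=[O+:8][O-:4].C[C:1]1=[CH:5]CCC1=O>>C[C@:1]12C(=O)CC[C@H:5]1[O:4][O:8][CH2:2]2`. The step drawn here, read from left to right, is a 1,3-dipolar cycloaddition of a carbonyl oxide to an alkene. Partner A is `[CH2:2]=[O+:8][O-:4]`, which bears C2, O4 and O8, and partner B is `C[C:1]1=[CH:5]CCC1=O`, which bears C1 and C5. In partner A, C2 is double-bonded to O8, which carries a formal positive charge, and O8 is single-bonded to O4, which carries a formal negative charge. Partner B is a five-membered ring ketone: C1 bears the methyl group, is bonded to the ring carbonyl carbon and is double-bonded to C5. Two bonds form in the same step, C2-C1 and O4-C5. C2-O8 drops to a single bond, and C1-C5 drops to a single bond. The product as drawn holds two fused five-membered rings, one of them the carbocycle of partner B and the other a ring with two adjacent oxygen atoms.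

From these structures the forecaster pictured partner A as a dipole with strongly separated charge. It reasoned that O4 would be the nucleophilic end and C2 the electrophilic end. In partner B the forecaster expected the ring carbonyl to pull electron density away from C5, which would leave C1 the more electron-rich end. The forecaster reasoned that the two polarisations would match, with the electron-rich O4 reaching toward the electron-poor C5. It argued that the methyl group on C1 would delay C2-C1 at the carbon that becomes quaternary. The forecaster expected O4-C5 to be the shorter forming distance at the transition state, and it expected C2-C1 to stretch clearly beyond it. The forecaster judged the dipole highly reactive and this addition strongly exothermic, so the transition state should be early. It should resemble the complex of the two partners more than the product. The forecaster concluded that the barrier above that complex should be low but not negligible.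

The endo saddle point of the calculation has a single imaginary frequency of 223i cm-1, and the path runs in one stage. What are the lengths of the forming bonds there? The optimised structure has a C2-C1 distance of 2.46 Å at the transition state. The forecast of 2.35 Å for C2-C1 came out 0.11 Å too short, which counts as a hit. The same structure has an O4-C5 distance of 2.32 Å. The forecast of 2.05 Å for O4-C5 came out 0.27 Å too short. The path ends with a C2-C1 distance of 1.55 Å at the product end of the path and an O4-C5 distance of 1.43 Å.

How far have the bonds changed at the saddle point? The charges are IAO charges and the bond orders are of Wiberg's kind, in the IAO basis, at B3LYP-D3(BJ)/def2-SVP. For the two forming bonds, the bond order of C2-C1 at the transition state, 0.19, and that of O4-C5, 0.21, are about the same. The drawn double bonds show a C2-O8 bond order of 1.44 at the transition state and a C1-C5 bond order of 1.55. Measured against the whole path, C2-C1 stands at 17% of its change in bond order, and O4-C5 stands at 19% of its change in bond order. The two forming bonds have made 18% of their change in bond order on average, and the step has a synchronicity of 0.93 at the transition state. At the transition state, O4-C5 and C2-C1 are about equally far along, and along the path O4-C5 and C2-C1 change together. Of the stretching of the two forming bonds in the imaginary mode, C2-C1 makes up 53%. On the position of the saddle point along the path: the blind forecast that the transition state would be early holds: this is an early transition state. Between the two molecules, partner A has taken up 0.03 e of charge at the transition state, and partner B has given up 0.03 e of charge at the transition state.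

The energies remain. Barriers are counted from the complex of the two partners; unless something else is named they are given in electronic energy with zero-point energy, in the gas phase, at ωB97M-V/def2-TZVP//B3LYP-D3(BJ)/def2-SVP. For the whole step the calculation has a reaction energy of -54.8 kcal/mol in electronic energy with zero-point energy between the minima at the two ends of the path at ωB97M-V/def2-TZVP//B3LYP-D3(BJ)/def2-SVP in the gas phase. How high is the crossing? On the geometries optimised at B3LYP-D3(BJ)/def2-SVP, the saddle point's and those of the minima on both sides, the barrier in electronic energy with zero-point energy above the complex of the two partners in the gas phase comes to 1.9 kcal/mol at B3LYP-D3(BJ)/def2-SVP, 3.9 kcal/mol at M06-2X/6-311+G(d,p), 4.5 kcal/mol at M06-2X/def2-TZVP, 3.4 kcal/mol at ωB97X-D/def2-SVP and 3.3 kcal/mol at ωB97M-V/def2-TZVP. The blind forecast of 9.0 kcal/mol for the barrier in electronic energy with zero-point energy above the complex of the two partners at ωB97M-V/def2-TZVP//B3LYP-D3(BJ)/def2-SVP in the gas phase came out 5.7 kcal/mol too high.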